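Which two ring products can `CC=[N+]=[N-]` and `CC#CC1CCC1` give, and what barrier does the calculation find for each path?

Labelled, the first molecule is `C[CH:9]=[N+:4]=[N-:6]`. C9 carries a methyl group and one hydrogen and is joined to N4, a formally positive nitrogen, and N6 at the end of the chain is formally negative. Labelled, the second molecule is `C[C:3]#[C:8]C1CCC1`. C3 carries a methyl group, C8 carries a cyclobutyl group, and a triple bond joins the two. The reacting ends are C9 and N6 on one side and C3 and C8 on the other.

Two pairings of these ends are possible, and each closes a ring of five atoms. Path 1 is `C[CH:9]=[N+:4]=[N-:6].C[C:3]#[C:8]C1CCC1>>C[C@@H:9]1[N:4]=[N:6][C:8](C2CCC2)=[C:3]1C`. Here C9-C3 and N6-C8 form in the same step, and the product is `C[C:3]1=[C:8](C2CCC2)[N:6]=[N:4][C@H:9]1C`, with the methyl-bearing C3 bonded to C9 and the cyclobutyl-bearing C8 bonded to N6. Path 2 is `C[CH:9]=[N+:4]=[N-:6].C[C:3]#[C:8]C1CCC1>>C[C@@H:9]1[N:4]=[N:6][C:3](C)=[C:8]1C1CCC1`. Here C9-C8 and N6-C3 form in the same step, and the product is `C[C:3]1=[C:8](C2CCC2)[C@H:9](C)[N:4]=[N:6]1`, with the cyclobutyl-bearing C8 bonded to C9 and the methyl-bearing C3 bonded to N6. On both paths C9-N4 drops to a single bond. C3-C8 is drawn triple in the alkyne and double in the ring. In both products C9 is a ring carbon that keeps its methyl group and its hydrogen, and the two nitrogens are joined by a double bond. The paths differ in which alkyne carbon ends up bonded to C9.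

The forecaster reasoned that two small effects would settle the choice. It reasoned that C9 with its methyl group would be the more encumbered end of the chain and that N6 would be the slender end. The forecaster expected that the cyclobutyl group on C8 would sit best across from the nitrogen, with the methyl group on C3 facing C9. The forecaster thought that cyclobutyl would be a slightly stronger donor than methyl and, probably mistakenly, that acceptor character would be pushed toward C3; a stronger donor on C8 would instead tend to make C3 the more electron-rich carbon. On that premise, the forecaster judged that the nucleophilic C9 should seek C3. The forecaster expected that both effects would point the same way and that path 1 would have the lower barrier.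

The setting, unless another is named: electronic energy, ωB97M-V/def2-TZVP//B3LYP-D3(BJ)/def2-SVP, the gas phase, with a barrier measured from the separated molecules. The blind forecast that path 1 would have the lower barrier does not hold: the barrier in electronic energy above the separated molecules at ωB97M-V/def2-TZVP//B3LYP-D3(BJ)/def2-SVP in the gas phase on path 2, 16.3 kcal/mol, and that on path 1, 17.0 kcal/mol, are about the same.

Next come the two transition states. Bond orders are Wiberg bond orders in the IAO basis, at B3LYP-D3(BJ)/def2-SVP. In the calculation the C9-C3 pairing shows C9-C3 at 2.26 Å and N6-C8 at 2.34 Å at the transition state of path 1. C9-C3 has made 29% of its change in bond order, and N6-C8 has made 22% of its change in bond order. The other pairing shows C9-C8 at 2.27 Å and N6-C3 at 2.32 Å at the transition state of path 2. C9-C8 has made 29% of its change in bond order, and N6-C3 has made 23% of its change in bond order. Where do these two structures lie along their paths? The transition state is early in both paths.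

How far apart do the two barriers stand? In the calculation, the barrier in electronic energy above the separated molecules at ωB97M-V/def2-TZVP//B3LYP-D3(BJ)/def2-SVP in the gas phase of path 1 and that of path 2 lie 0.7 kcal/mol apart, which counts as about the same. Path 2 and path 1 lie too close to name a winner. A second pair of barriers completes the comparison: the barrier in electronic energy above the separated molecules at B3LYP-D3(BJ)/def2-SVP in the gas phase on path 2, 13.3 kcal/mol, and that on path 1, 13.9 kcal/mol, are about the same.

What remains is the energy of the two ring products. Path 1 comes to a reaction energy of -58.8 kcal/mol in electronic energy between the separate, relaxed molecules of the two sides at ωB97M-V/def2-TZVP//B3LYP-D3(BJ)/def2-SVP in the gas phase on path 1. Path 2 comes to a reaction energy of -57.8 kcal/mol in electronic energy between the separate, relaxed molecules of the two sides at ωB97M-V/def2-TZVP//B3LYP-D3(BJ)/def2-SVP in the gas phase on path 2.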